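`CS[C:7](=[S:9])[O:8][CH2:6][C@@H:4](C)c1ccc(F)cc1`

I start at C4. It carries the hydrogen H4, a methyl group, a fluorophenyl ring and the methylene carbon C6. C6 carries the oxygen O8. O8 sits on C7, and C7 carries the doubly bonded sulfur S9 and a methylthio group. So a hydrogen on one carbon and a sulfur at the far end of the ester chain belong to the same molecule.

Now I write the whole step as drawn: `CS[C:7](=[S:9])[O:8][CH2:6][C@@H:4](C)c1ccc(F)cc1>>CS[C:7]([SH:9])=[O:8].C[C:4](c1ccc(F)cc1)=[CH2:6]`

As drawn, from left to right, this step is a Chugaev elimination.

What has to change? I read it off the two sides. H4-S9 forms. H4-C4 breaks. C6-O8 breaks. C4-C6 rises to a double bond. O8-C7 rises to a double bond. C7-S9 drops to a single bond. The methyl group, the fluorophenyl ring and the methylthio group stay as drawn. S9 holds the former H4 in `CSC(=O)S`, and C4 and C6 are the double-bonded pair in `C=C(C)c1ccc(F)cc1`. At the saddle point the reacting atoms form a ring of six atoms.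

The saddle point and the minima on both sides were optimised at B3LYP-D3(BJ)/def2-SVP. Two other levels stand beside it, B3LYP-D3(BJ)/def2-TZVP and M06-2X/def2-TZVP. Each of these is a single point on those geometries. What does each of them do to the barrier? How high is the barrier at each level? And what reaction energy does each level give?

I fix the convention now: energies are given in electronic energy at B3LYP-D3(BJ)/def2-SVP in the gas phase, unless something else is named, and a barrier is counted from the reactant at its lowest located minimum.

I take the shifts first. I change the basis set and keep the rest of the level. From B3LYP-D3(BJ)/def2-SVP to B3LYP-D3(BJ)/def2-TZVP//B3LYP-D3(BJ)/def2-SVP the barrier, counted from the reactant at its lowest located minimum, falls by 1.7 kcal/mol; both barriers are in electronic energy in the gas phase. The next level differs in functional and in basis set from the level of the geometry. From B3LYP-D3(BJ)/def2-SVP to M06-2X/def2-TZVP//B3LYP-D3(BJ)/def2-SVP the barrier, counted from the reactant at its lowest located minimum, rises by 6.8 kcal/mol; both barriers are in electronic energy in the gas phase.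

Now I want the heights themselves, in the same order. The barrier in electronic energy above the reactant at its lowest located minimum in the gas phase, always with the saddle point and the minima on both sides as optimised at B3LYP-D3(BJ)/def2-SVP, comes to 39.0 kcal/mol at B3LYP-D3(BJ)/def2-SVP, 37.3 kcal/mol at B3LYP-D3(BJ)/def2-TZVP and 45.8 kcal/mol at M06-2X/def2-TZVP.

I turn to the two sides as separate molecules and keep the same order of levels. The step carries a 12.8 kcal/mol reaction energy between the separate, relaxed molecules of the two sides, in electronic energy at B3LYP-D3(BJ)/def2-SVP in the gas phase. Next I write down a 7.2 kcal/mol reaction energy between the separate, relaxed molecules of the two sides, in electronic energy at B3LYP-D3(BJ)/def2-TZVP//B3LYP-D3(BJ)/def2-SVP in the gas phase. The third entry is an 11.7 kcal/mol reaction energy between the separate, relaxed molecules of the two sides, in electronic energy at M06-2X/def2-TZVP//B3LYP-D3(BJ)/def2-SVP in the gas phase.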